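What the forecaster could see was the drawn reaction and the bonds that change. No number of the calculation was in sight. The reaction as drawn is `c1c(cccc1)Cn1cnc2c1nc(n[c:2]2[Cl:3])Br.c1c[n-:8]nc1>>[Cl-:3].n1cn(Cc2ccccc2)c2nc(n[c:2](-[n:8]3nccc3)c21)Br`.

In kind, the step is an attack by an anionic nucleophile on an aromatic carbon that bears a halogen.

What can be read off the structures? The substrate carries chlorine on C2, bromine on another carbon of the six-membered ring and a benzyl group on a ring nitrogen. The pyrazolide is a five-membered ring with its formal negative charge on N8. Two bonds change: C2-N8 forms and Cl3-C2 breaks.

What should such a step look like? From the structures one would expect C2 to be strongly activated by the ring nitrogens around it. The forecaster reasoned that the fused imidazole ring and the bromine would withdraw further electron density. It expected one transition state with forming and breaking near the middle. On that picture, C2-N8 should be well formed but clearly longer than in the product. The forecaster judged that Cl3-C2 would be only moderately stretched. It reasoned that a strongly exergonic loss of chloride would keep the transition state somewhat early.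

What should the barrier depend on? The forecaster expected no large entropy cost for association in the gas phase. It expected some freedom of motion to be lost at the tight transition state. The pyrazolide should also give up some of its charge stabilisation. The forecaster reasoned that the electron-poor ring would ease the electronic part of the barrier.

How high does the barrier lie, then? The origin of the energies and structures is a neural network potential, OrbMol v2. Barriers start from the complex of the two partners, as gas-phase free energy (298 K and 1 atm, low modes treated after Grimme). For this step the computation gives an 18.7 kcal/mol barrier. The blind guess of 10.0 kcal/mol for the barrier came out 8.7 kcal/mol too low. The barrier is counted from one conformer and arrangement of the partners, and a lower one may exist.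

What does the whole step release or cost? The overall step carries a reaction energy that comes to -26.8 kcal/mol between the two end minima, with the products still together as one complex.

Next come the charges and the bonds themselves. The charges and the Wiberg bond orders are from GFN2-xTB. What happens to the charge of each partner? The pyrazolide has given up electron density at the transition state. The substrate has taken up electron density at the transition state.

Take the new bond, C2-N8, which joins the two partners. In the product the computed structure has C2-N8 at 1.40 Å in the path's last minimum. The saddle point shows C2-N8 of length 2.08 Å in the transition state. The guess of 1.85 Å for C2-N8 was 0.23 Å too short. Alongside that length stands a C2-N8 bond order of 0.35.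

Now the bond that breaks, Cl3-C2. In the reactant the computed geometry has Cl3-C2 measuring 1.73 Å at the path's start. The saddle point shows a Cl3-C2 bond order of 0.94 in the transition state and Cl3-C2 at 1.75 Å in the transition structure. The guess of 2.02 Å for Cl3-C2 ended up 0.27 Å too long. The potential was built to copy ωB97M-V in def2-TZVPD. The energy of the saddle point was lowered by three tenths of a kcal/mol, a correction fitted to DFT on similar steps.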